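For the reaction `COc1ncc(C)nc1C(C)(C)[OH:7].Cn1cc[n+:3]([C:1](C)=O)c1.CC(C)C(=O)[O-:4]>>COc1ncc(C)nc1C(C)(C)[O:7][C:1](C)=O.CC(C)C(=O)[OH:4].Cn1cc[n:3]c1`, how high is the barrier, and what do O7-C1 and H7-O4 measure at the transition state?

In the drawn structures, the substrate carries its hydroxyl group, O7-H7, on a carbon bearing two methyl groups and a ring with two nitrogen atoms. The acetyl methylimidazolium has the acetyl carbon C1 bonded to the ring nitrogen N3 and bears a positive formal charge. The isobutyrate bears a negative formal charge, with O4 as one of its carboxylate oxygens. Across the arrow, O7-C1 and H7-O4 form, while C1-N3 and O7-H7 break. The products are the acetate ester of the substrate, isobutyric acid and neutral methylimidazole. The change drawn is an acyl transfer from an acyl imidazolium ion to an alcohol, with a carboxylate taking the proton.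

The forecaster was shown the drawings, the bonds that change, the method and what was asked, and no number. The forecaster reasoned that the reactants would form a tightly bound ion pair in the gas phase. It reasoned that this binding would raise the barrier because the carboxylate would have to stay engaged with the hydroxyl group during the attack on the carbonyl carbon. The acyl imidazolium should be a very strong electrophile with an excellent neutral leaving group. The forecaster concluded that these features and the neutralising of the charges would pull the barrier down against the cost of that binding. At the saddle point the forecaster pictured the new bond from O7 to C1 as well formed but long. The forecaster reasoned that the alcohol would become a competent nucleophile only as its proton shifted. A carboxylate should be a strong base in the gas phase. The forecaster concluded that the proton would be substantially transferred at the saddle point and would sit closer to O4 than to O7.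

Now to the computed structures and energies. A neural network potential named OrbMol v2 provided both geometries and energies. The potential approximates ωB97M-V with def2-TZVPD. The electronic energies were corrected by a small network taught on similar steps at the potential's target DFT level. The scale is gas-phase electronic energy, from the starting minimum; in that minimum the molecules lie together as one complex.

For this step the computation returns a 10.5 kcal/mol barrier. The blind guess of 12.0 kcal/mol for the barrier lay 1.5 kcal/mol too high. The overall change comes with a -17.6 kcal/mol reaction energy between the minima at either end, where the products stay together as one complex. Only one starting arrangement and conformer of the partners was followed.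

Geometry comes next, with the bonds that break. The bond to the leaving ring nitrogen has C1-N3 at 1.47 Å at the path's reactant end and C1-N3 measuring 1.53 Å in the transition state. The hydroxyl bond of the substrate has an O7-H7 distance of 1.00 Å at the path's reactant end and O7-H7 measuring 1.24 Å in the transition state. GFN2-xTB yielded the bond orders, of Wiberg's kind. These two bonds carry a bond order of 0.79 for C1-N3 in the transition state and a bond order of 0.36 for O7-H7.

The new carbon-oxygen bond carries a bond order of 0.39 for O7-C1. For this bond the computation yields O7-C1 of length 1.36 Å at the product end of the path and O7-C1 measuring 1.87 Å at the saddle point. The forecast of 1.75 Å for O7-C1 lay 0.12 Å too short.

The bond from the proton to the carboxylate oxygen carries a bond order of 0.48 for H7-O4. Its two computed lengths are H7-O4 measuring 0.98 Å at the end of the path and H7-O4 measuring 1.16 Å at the saddle. The guess of 1.15 Å for H7-O4 lay 0.01 Å too short. The electronic energies hold no zero-point energy, and a hydrogen moves in this step. The path ends with the imidazole off the carbon, and a shallow adduct in between cannot be ruled out at the reference level.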